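`O=[C:3]=[CH:4]Cl.N#Cc1cccc([CH:9]=[O:1])c1`

In the structures as drawn, you find a chlorine on C4 and a benzene ring on C9, and that ring carries a cyano group: `O=[C:3]=[CH:4]Cl.N#Cc1cccc([CH:9]=[O:1])c1>>N#Cc1cccc([C@@H:9]2[C@H:4](Cl)[C:3](=O)[O:1]2)c1`.

As drawn, from left to right, this step is a [2+2] cycloaddition of a ketene with a carbonyl compound to a beta-lactone.

What do you have in the first molecule? It is a ketene. C3 is its central carbon, with one double bond to an oxygen that carries no label and another double bond to C4. C3 bears no hydrogen. C4 carries a chlorine and a hydrogen, which puts the halogen directly on a reacting atom.

And the partner? It is an aldehyde. C9 carries a hydrogen and the benzene ring, and it has a double bond to O1. The cyano group stands meta to C9 on that ring, with one ring carbon between the two substituents. It sits on no reacting atom.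

Which bonds change? Two new bonds form. C4-C9 joins the chlorine-bearing carbon of the ketene to the aldehyde carbon, and C3-O1 joins the central ketene carbon to the aldehyde oxygen. C4-C3 drops to a single bond, and C9-O1 drops to a single bond.

What is new in the product? It has a four-membered ring of C3, C4, C9 and O1. In that ring, C3 bears the unlabelled oxygen by a double bond, C4 bears the chlorine and a hydrogen, and C9 bears a hydrogen and the cyanophenyl group. C4 and C9 are drawn as stereocentres.

In this class two molecules meet at the saddle point; level, geometries and harmonic frequencies: B3LYP-D3(BJ)/def2-SVP, gas phase; both barriers count from the separated molecules.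

The energy that vibrations keep at absolute zero, the zero-point energy, differs between starting point and saddle point: that difference is added.

12.9 kcal/mol in electronic energy, 14.1 kcal/mol with zero-point energy: a correction of +1.2 kcal/mol.

380 reactions of the class are counted: their median correction is +1.6 kcal/mol, and four of five run from +1.2 kcal/mol to +1.9 kcal/mol.

For a further reaction of the class: its electronic barrier plus 1.6 kcal/mol, margin 0.4 kcal/mol: enough in at least four of five counted reactions.

This reaction's own sum, 14.5 kcal/mol, misses the computed 14.1 kcal/mol by 0.4 kcal/mol: inside the margin.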